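`C[N+:10](=[CH2:9])[CH-:1]/[CH:3]=[C:7](/F)[CH3:2]`

How much does the group on C7 alter a step in which that atom itself neither gains nor loses a bond to hydrogen? The fluoro member runs as `C[N+:10](=[CH2:9])[CH-:1]/[CH:3]=[C:7](/F)[CH3:2]>>C[N:10]([CH3:9])/[CH:1]=[CH:3]\[C:7](F)=[CH2:2]`. The 3-nitrophenyl member starts from `C[N+:10](=[CH2:9])[CH-:1]/[CH:3]=[C:7](/c1cccc([N+](=O)[O-])c1)[CH3:2]` and differs in that one group alone: the fluoro group on C7 in the one, the 3-nitrophenyl group on C7 in the other.

Reading the drawings from the reacting atoms outward, H2 leaves C2 and arrives at C9, the methylene end attached to N10. H2-C9 forms and H2-C2 breaks. Along the chain between those two carbons, C2-C7 rises to a double bond, C3-C1 rises to a double bond, C7-C3 drops to a single bond and N10-C9 drops to a single bond. The formal charges on N10 and C1 of the reactant are gone in the product. The varied group stands on C7, an atom bonded directly to C2, which gives up H2. Two questions are open. How high is the barrier in each member, and what do the two bonds look like at each transition state?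

Energies are given in electronic energy at ωB97M-V/def2-TZVP//B3LYP-D3(BJ)/def2-SVP in the gas phase and a barrier is counted from the minimum at the reactant end of the path, unless something else is named. From the 3-nitrophenyl member to the fluoro member the barrier in electronic energy above the minimum at the reactant end of the path at ωB97M-V/def2-TZVP//B3LYP-D3(BJ)/def2-SVP in the gas phase goes up by 1.1 kcal/mol, from 5.1 kcal/mol to 6.2 kcal/mol.

Now the transition states. The bond beside the varied group is H2-C2, at C2; the other is H2-C9, at the opposite end of the chain. Bond orders are Wiberg bond orders in the IAO basis, at B3LYP-D3(BJ)/def2-SVP. Has either bond come further than its partner in either member? For the pair, at the transition state of the 3-nitrophenyl member, H2-C2 and H2-C9 are about equally far along, and at the transition state of the fluoro member, H2-C2 and H2-C9 are about equally far along. Set against each other, the two members are about the same in the mean share of their change in bond order that the two forming and breaking bonds have made, the share of its change in bond order that H2-C9 has made, the share of its change in bond order that H2-C2 has made and the synchronicity, all at the transition state. As for the place of the saddle point on the path, the transition state is early in both members.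

The step ends with a new methyl group on N10 and a methylene end on C7. The reaction energy in electronic energy between the minima at the two ends of the path at ωB97M-V/def2-TZVP//B3LYP-D3(BJ)/def2-SVP in the gas phase for the 3-nitrophenyl member, -25.3 kcal/mol, is higher than that for the fluoro member, -27.1 kcal/mol.

One further view of the barriers remains, at the level of the geometries. The 3-nitrophenyl member has a barrier of 3.3 kcal/mol in electronic energy above the minimum at the reactant end of the path at B3LYP-D3(BJ)/def2-SVP in the gas phase for the 3-nitrophenyl member. The fluoro member shows a barrier of 3.5 kcal/mol in electronic energy above the minimum at the reactant end of the path at B3LYP-D3(BJ)/def2-SVP in the gas phase for the fluoro member.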